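Notes to self on the ring opening, read off the drawing first: `C[Si](C)(C)[C:9]1=[C:7](C#N)[C:6](=[O:3])[C:2](=[O:8])[O:5]1>>C[Si](C)(C)[C:9]([C:7](C#N)=[C:6]=[O:3])=[O:5].[C-:2]#[O+:8]`. The reactant is a five-membered ring. In it C2 carries O8, C6 carries O3, C7 carries the cyano group, and C9 carries the group that varies: trimethylsilyl here, propyl in the other member, `CCCC1=C(C#N)C(=O)C(=O)O1`.

What must break: O5-C2 and C2-C6, and C2 leaves with O8 as carbon monoxide. In the chain that remains, O5-C9 rises to a double bond, C7-C9 drops to a single bond and C6-C7 rises to a double bond; in the carbon monoxide, C2-O8 rises to a triple bond. The varied group stands on neither breaking bond. Its carbon, C9, is bonded to O5, which loses its bond to C2.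

The forecaster reasoned that the propyl group would be a plain weak sigma donor. It reasoned that the trimethylsilyl group would be a stronger sigma donor and that its carbon-silicon bond would serve the charge-separated transition structure even better than the reactant. The forecaster thought the carbonyl forming at C9 would be less stabilised with silicon on it, and that this would erode the advantage slightly. It concluded that the trimethylsilyl member would have the lower barrier, and it guessed a gap between the two members.

Unless something else is named, barriers are counted from the reactant at its lowest located minimum and given in electronic energy, in the gas phase, at ωB97M-V/def2-TZVP//B3LYP-D3(BJ)/def2-SVP. Direction of the effect: the blind forecast that the trimethylsilyl member would have the lower barrier does not hold: the barrier in electronic energy above the reactant at its lowest located minimum at ωB97M-V/def2-TZVP//B3LYP-D3(BJ)/def2-SVP in the gas phase for the trimethylsilyl member, 29.5 kcal/mol, is higher than that for the propyl member, 27.0 kcal/mol. The blind forecast of 1.5 kcal/mol for the gap by which the trimethylsilyl member would lie below the other, both barriers taken in electronic energy above the reactant at its lowest located minimum at ωB97M-V/def2-TZVP//B3LYP-D3(BJ)/def2-SVP in the gas phase, came out 4.0 kcal/mol too large. Member against member, the barrier in electronic energy above the reactant at its lowest located minimum at ωB97M-V/def2-TZVP//B3LYP-D3(BJ)/def2-SVP in the gas phase of the trimethylsilyl member lies 2.5 kcal/mol above that of the propyl member.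

Now the transition states. O5-C2 is the bond to ask about, its oxygen being bonded to C9, and then C2-C6. The bond orders are of Wiberg's kind, in the IAO basis, at B3LYP-D3(BJ)/def2-SVP. The two members are about the same in the O5-C2 distance, the C2-C6 distance, the mean share of their change in bond order that the two breaking bonds have made and the synchronicity, all at the transition state. As for the place on the path, the transition state is late in both members.

The step ends with carbon monoxide and `C[Si](C)(C)C(=O)C(=C=O)C#N`, or `CCCC(=O)C(=C=O)C#N` for the propyl member. For the energy of that end point, the reaction energy in electronic energy between the separate, relaxed molecules of the two sides at ωB97M-V/def2-TZVP//B3LYP-D3(BJ)/def2-SVP in the gas phase for the propyl member, 15.4 kcal/mol, is lower than that for the trimethylsilyl member, 18.2 kcal/mol. Last check on the pair: the barrier in electronic energy above the reactant at its lowest located minimum at B3LYP-D3(BJ)/def2-SVP in the gas phase for the propyl member, 28.5 kcal/mol, is lower than that for the trimethylsilyl member, 30.1 kcal/mol.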